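Two groups stand out in the drawing: a silyl group on a methylene carbon at one end of a three-carbon chain, and a five-membered ring with two oxygens at the other end: `C1COC(/[CH:5]=[CH:9]/[CH2:8][SiH3:6])O1>>C1COC([C@@H:5]([SiH3:6])[CH:9]=[CH2:8])O1`. As drawn, from left to right, this step is a 1,3-silyl shift of an allylsilane.

In the reactant, `[SiH3:6][CH2:8]/[CH:9]=[CH:5]/C1OCCO1`, Si6 bears three hydrogens and is bonded to C8. C8 carries two hydrogens and is bonded to C9. C9 and C5 each carry one hydrogen and are joined by a double bond, drawn trans. The remaining bond at C5 goes to the ring carbon that lies between the two ring oxygens. That ring carbon carries one hydrogen, and the two oxygens are linked to each other through a two-carbon bridge. The three chain atoms C5, C9 and C8 form the allyl unit, with C5 and C8 as its ends and C9 in the middle. Silicon has no substituent other than its three hydrogens, and C8 and C9 carry only hydrogens beyond the chain itself.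

Silicon changes partners between the two ends of the chain: Si6-C8 breaks, and Si6-C5 forms. C9 stays bonded to both ends: C8-C9 rises to a double bond, and C9-C5 drops to a single bond. In the product, `[CH2:8]=[CH:9][C@H:5]([SiH3:6])C1OCCO1`, C5 now bears silicon, C9, the ring carbon and one hydrogen, which makes it a stereocentre, drawn as one enantiomer, and C8 is the terminal methylene carbon of a new vinyl group. Electronic energies in the gas phase, barriers from the reactant at its lowest located minimum; both levels on geometries from B3LYP-D3(BJ)/def2-SVP. 46.4 kcal/mol at M06-2X/def2-TZVP, 47.6 kcal/mol at ωB97M-V/def2-TZVP: this step's barrier moves by +1.2 kcal/mol between the two. Among the 138 steps of its class computed alike the median move is +1.5 kcal/mol; between +1.1 kcal/mol and +2.0 kcal/mol lie eight of ten: this step lies inside that span. What to allow for on a next step of this class computed alike: 0.5 kcal/mol around the barrier at M06-2X/def2-TZVP with the class's median added, as in eight of ten or more of these steps. On this step itself 46.4 kcal/mol with the median added gives 47.9 kcal/mol, 0.3 kcal/mol from the 47.6 kcal/mol at ωB97M-V/def2-TZVP: within that allowance; with nothing added the two barriers lie 1.2 kcal/mol apart; this step is one of the 138 steps counted.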